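`CC(=O)OC[CH:6](COC(C)=O)[S:5][S@@:2](C)=[O:8]`

Two methylene arms, each carrying an acetate ester through its oxygen, sit on C6 of the reactant, and the one hydrogen on that carbon is H6. A methyl group sits on S2, which is drawn as a stereocentre and holds O8 by a double bond. The reaction as drawn is `CC(=O)OC[CH:6](COC(C)=O)[S:5][S@@:2](C)=[O:8]>>CC(=O)OC[C:6](COC(C)=O)=[S:5].C[S:2][OH:8]`. As drawn, from left to right, this step is a syn elimination of a thiosulfinate over five centres, giving a thiocarbonyl compound and a sulfenic acid.

The left side is a single molecule, `CC(=O)OC[CH:6](COC(C)=O)[S:5][S@@:2](C)=[O:8]`, in which S5 bridges C6 and S2 through two single bonds. The right side holds two molecules. One is `CC(=O)OC[C:6](=[S:5])COC(C)=O`, the thiocarbonyl compound, with S5 as the sulfur of the double bond at C6 and with no hydrogen on that carbon. The other is `C[S:2][OH:8]`, the sulfenic acid, built from the methyl group, S2, O8 and H6, with a hydrogen on the oxygen, which has none in the reactant. H6-O8 is the new bond on the product side. H6-C6 and S5-S2 are gone, and the loss of S5-S2 places S5 in one product and S2 in the other. C6-S5 rises to a double bond, and S2-O8 drops to a single bond. At the transition state the reacting atoms C6, S5, S2, O8 and H6 form a ring of five atoms. In the sulfenic acid S2 has two single bonds and carries no stereodescriptor.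

Geometries, harmonic frequencies and energies are all computed at B3LYP-D3(BJ)/def2-SVP in the gas phase; both reaction energies are differences between the separate, relaxed molecules of the two sides, product side less reactant side; the class is one in which one molecule becomes two. This step's reaction energy: 16.8 kcal/mol in electronic energy, 13.9 kcal/mol with zero-point energy; the correction is -2.9 kcal/mol. Every vibration keeps some energy even at absolute zero, its zero-point energy; where one molecule splits, some of its vibrations turn into translation and rotation of the two parts, which takes from the product side's zero-point energy. Leaving the class aside and counting all 8,144 computed steps in which one molecule becomes two, none larger than 24 non-hydrogen atoms, -3.8 kcal/mol is the median correction, and from -5.0 kcal/mol to -2.4 kcal/mol lie four in five; without a class to go by, the estimate is the electronic reaction energy less 3.8 kcal/mol, give or take 1.4 kcal/mol. Within the class, over 83 counted steps, the correction has its median at -2.5 kcal/mol; -2.8 kcal/mol to -2.0 kcal/mol holds four of five; this step's own correction lies under that range. For a further step of the class: take 2.5 kcal/mol off its electronic reaction energy to obtain the one with zero-point energy; margin 0.5 kcal/mol (how far that range reaches from its median); both margins are on the correction between the two kinds of energy, neither on the level's own error. On this step the coarser rule gives 13.0 kcal/mol against 13.9 kcal/mol computed: 0.9 kcal/mol apart, inside the coarser rule's margin of 1.4 kcal/mol. By the class's rule the estimate is 16.8 kcal/mol less 2.5 kcal/mol, or 14.3 kcal/mol: a gap of 0.4 kcal/mol to the computed 13.9 kcal/mol, inside that rule's margin of 0.5 kcal/mol; of the two the class's rule lands nearer; a step beyond the end of the class's range that lies nearer the median can still lie inside the class's margin, which is that range's longer side.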